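We begin with what the forecaster could see: the structures, the bonds that change, the level, the medium and the question asked. It could see no number of the calculation. On the board we draw the step: `FC(F)/[N:8]=[CH:3]/[O:7][c:4]1ccccc1>>FC(F)[N:8]([CH:3]=[O:7])[c:4]1ccccc1`. The step drawn here, read from left to right, is a Chapman rearrangement. Let us read the drawing slowly. On the left, the phenyl ring is bonded through C4 to O7, O7 is joined to C3, and C3 carries a double bond to N8, which bears the difluoromethyl group. On the right, C4 is bonded to N8, and C3 carries a double bond to O7. C4-N8 forms and C4-O7 breaks. O7-C3 rises to a double bond and C3-N8 drops to a single bond. C3 is bonded to both O7 and N8 on each side of the arrow.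

Now we follow the forecaster through this drawing. The forecaster pictured the phenyl ring shifting from O7 to N8 in one concerted move. The forecaster reasoned that the lone pair of N8 would attack C4 as the C4-O7 bond gave way. It reasoned that N8, C3, O7 and C4 would form a ring at the transition state. The forecaster argued that this shift would be costly because the phenyl ring would offer no electron-withdrawing substituent to stabilise negative charge at C4 and the geometry would force poor overlap. It also reasoned that the difluoromethyl group would weaken N8 as a nucleophile and add to the barrier. The forecaster thought that both partial bonds to C4 must be substantial in that ring. It concluded that the transition state would be central. Both bonds to C4 should be stretched there, and the forecaster expected C4-N8 a little longer than C4-O7.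

We leave the reasoning there and turn to the calculation. It locates a saddle point with a single imaginary frequency of 595i cm-1, and the path runs in one stage. Take the bond that breaks: the path opens with C4-O7 measuring 1.39 Å at the reactant end of the path, and the optimised saddle point has C4-O7 measuring 1.84 Å at the transition state. The forecast of 1.85 Å for C4-O7 came out 0.01 Å too long, which counts as a hit. Now the new bond, starting from the far end of the path: there we find C4-N8 measuring 1.43 Å at the product end of the path, and back at the saddle point we read C4-N8 measuring 1.94 Å at the transition state. On the forming side, the forecast of 1.95 Å for C4-N8 came out 0.01 Å too long, which counts as a hit.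

Distances alone leave open how far the bonding has come, so we need a convention on the board: bond orders are Wiberg bond orders in the IAO basis and charges are IAO charges, at B3LYP-D3(BJ)/def2-SVP. At the saddle point the calculation has a C4-N8 bond order of 0.45 at the transition state and a C4-O7 bond order of 0.47. Around C3 we see an O7-C3 bond order of 1.42 and a C3-N8 bond order of 1.49. The motion across the saddle point has its own say: of the stretching of the two forming and breaking bonds in the imaginary mode, C4-O7 makes up 63%. Next we take the bonds one at a time: C4-N8 has made 45% of its change in bond order at the transition state, and C4-O7 has made 51% of its change in bond order. The two forming and breaking bonds have made 48% of their change in bond order on average. The structure has a synchronicity of 0.94 at the transition state. As to the place of the saddle point along the path, the blind forecast that the transition state would be central holds: the saddle point is central.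

Now the charges, each beside its reactant value. The ring carbon shows C4 with a charge of 0.19 e at the reactant end of the path and C4 with a charge of 0.23 e at the transition state. The oxygen shows O7 with a charge of -0.29 e at the reactant end of the path and O7 with a charge of -0.37 e at the transition state. The nitrogen shows N8 with a charge of -0.36 e at the reactant end of the path and N8 with a charge of -0.31 e at the transition state.

We come to the energies: barriers are counted from the reactant at its lowest located minimum; unless something else is named they are given in enthalpy, in the gas phase, at M06-2X/def2-TZVP//B3LYP-D3(BJ)/def2-SVP. The step as a whole comes with a -16.3 kcal/mol reaction energy in enthalpy between the separate, relaxed molecules of the two sides at M06-2X/def2-TZVP//B3LYP-D3(BJ)/def2-SVP in the gas phase. What does a surrounding continuum do to the climb? Going from the gas phase to the SMD (solvation model based on density) continuum model of acetonitrile at B3LYP-D3(BJ)/def2-SVP, in electronic energy, lowers the barrier, counted from the reactant at its lowest located minimum, by 2.2 kcal/mol. Going from the gas phase to the SMD (solvation model based on density) continuum model of toluene at B3LYP-D3(BJ)/def2-SVP, in electronic energy, lowers the barrier, counted from the reactant at its lowest located minimum, by 1.4 kcal/mol. That leaves the height of the climb itself. With the saddle point and the minima on both sides kept as optimised at B3LYP-D3(BJ)/def2-SVP, the barrier in enthalpy above the reactant at its lowest located minimum in the gas phase comes to 45.8 kcal/mol at B3LYP-D3(BJ)/def2-SVP, 45.3 kcal/mol at B3LYP-D3(BJ)/6-31G(d), 43.8 kcal/mol at B3LYP-D3(BJ)/def2-TZVP, 46.3 kcal/mol at ωB97X-D/def2-TZVP and 49.8 kcal/mol at M06-2X/def2-TZVP. The blind forecast of 42.0 kcal/mol for the barrier in enthalpy above the reactant at its lowest located minimum at M06-2X/def2-TZVP//B3LYP-D3(BJ)/def2-SVP in the gas phase came out 7.8 kcal/mol too low.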